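`COC(=O)[N-:9][N+:6](C)=[CH2:1].CCOC[C:7]#[CH:3]>>CCOC[C:7]1=[CH:3][N:9](C(=O)OC)[N:6](C)[CH2:1]1`

`C[N+:6](=[CH2:1])[N-:9]C(=O)C(F)(F)F.CCOC[C:7]#[CH:3]>>CCOC[C:7]1=[CH:3][N:9](C(=O)C(F)(F)F)[N:6](C)[CH2:1]1`

Read from left to right, both reactions drawn here are of one class: each is a 1,3-dipolar cycloaddition of an azomethine imine to an alkyne.

One swap separates the two structures: the methoxy member has a methoxy group on the carbonyl carbon, and the trifluoromethyl member has a trifluoromethyl group on that same carbon. The rest of the drawings is shared. That carbonyl carbon is the neighbour of N9, a reacting atom, so the changed group itself sits two bonds away from N9 and on no reacting atom.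

Now the molecules. Each azomethine imine is a three-atom chain: methylene end C1, double-bonded to N6; N6, with a methyl group and a formal positive charge; and N9, with a formal negative charge and the acyl group that holds the swap. The alkyne is the same ether in both reactions. C7 is triple-bonded to C3, C3 carries a hydrogen, and C7 carries a methylene linked through oxygen to an ethyl group.

What happens to the bonds, for both: C1-C7 forms and N9-C3 forms. C1-N6 drops to a single bond, and C7-C3 drops from triple to double. The drawing has no bond breaking outright, and the formal charges on N6 and N9 are gone in the product.

Each product is a neutral five-membered ring with two adjacent nitrogens and one carbon-carbon double bond. Round the ring, N9 keeps the acyl group, N6 keeps its methyl, C1 is a ring methylene, C7 holds the ethoxymethyl chain, and C3 holds its hydrogen.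

The zero of both barriers is the separated molecules; electronic energy and the gas phase apply to every barrier here; two barriers that lie 1.0 kcal/mol or less apart count as too close to call; each structure is the one optimised at B3LYP-D3(BJ)/def2-SVP, whatever the level of its energy.

The methoxy member comes to a barrier of 5.8 kcal/mol at M06-2X/def2-TZVP, the trifluoromethyl member to one of 12.9 kcal/mol: the methoxy member has the lower barrier, by 7.1 kcal/mol.

At ωB97M-V/def2-TZVP, the methoxy member has a barrier of 4.7 kcal/mol and the trifluoromethyl member one of 12.1 kcal/mol, a gap of 7.4 kcal/mol with the methoxy member as the lower.

Set against M06-2X/def2-TZVP, ωB97M-V/def2-TZVP moves the methoxy member's barrier by -1.1 kcal/mol and the trifluoromethyl member's by -0.8 kcal/mol; with its sign, as the trifluoromethyl member's barrier less the methoxy member's, the gap reads +7.1 kcal/mol and then +7.4 kcal/mol: a move of 0.3 kcal/mol.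

Over 259 counted pairs, made of 252 reactions of this class, 1.0 kcal/mol is the median size of a barrier's move and 0.2 kcal/mol that of a gap's; eight of ten gaps move by 0.4 kcal/mol or less; of the 197 pairs whose gap is called at M06-2X/def2-TZVP, the order at ωB97M-V/def2-TZVP is the same in 196, the reverse in none and too close to call in 1; this pair is among those counted.

Turning to a further pair of the class, the estimate of the gap at ωB97M-V/def2-TZVP is the gap at M06-2X/def2-TZVP, to within 0.4 kcal/mol in eight cases of ten; a single barrier is another matter: its median move, 1.0 kcal/mol, is at least twice the gap's, 0.2 kcal/mol; none of these numbers says how accurate either level is.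

The gap of this pair moves by 0.3 kcal/mol, which lies within the 0.4 kcal/mol that covers eight cases of ten; the order of the two holds, with the methoxy member the lower at M06-2X/def2-TZVP as at ωB97M-V/def2-TZVP.

How often such an estimate holds was counted on some computed cases of the class; for further cases it may hold less often.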